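These two molecules can join either way round, so how high is the barrier each way, and what tells the two ways apart?

Good question, and we can start with nothing but the drawing. The first molecule is `CC[C:2]#[N+:4][CH2-:3]`. Its C2 carries an ethyl group and is triply bonded to N4, which bears a formal positive charge; N4 is joined to C3, a methylene end with a formal negative charge. The second molecule is the alkyne `CC(C)[C:7]#[C:9]C`. Its C7 carries an isopropyl group, its C9 carries a methyl group, and these two carbons are triply bonded to each other.

Now count the ways of joining them. C2 and C3 each have to find one alkyne carbon, and there are two ways of pairing them. Path 1 is `CC[C:2]#[N+:4][CH2-:3].CC(C)[C:7]#[C:9]C>>CC[C:2]1=[N:4][CH2:3][C:7](C(C)C)=[C:9]1C`: C2-C9 forms and C3-C7 forms. Path 2 is `CC[C:2]#[N+:4][CH2-:3].CC(C)[C:7]#[C:9]C>>CC[C:2]1=[N:4][CH2:3][C:9](C)=[C:7]1C(C)C`: C2-C7 forms and C3-C9 forms. The products are `CC[C:2]1=[N:4][CH2:3][C:7](C(C)C)=[C:9]1C` and `CC[C:2]1=[N:4][CH2:3][C:9](C)=[C:7]1C(C)C`, and each has a five-membered ring. The triple bond between C7 and C9 stands as a double bond in both rings, and the triple bond between C2 and N4 likewise. The two products differ in one thing: in path 1 the isopropyl group stands on the ring carbon bonded to C3, and in path 2 on the ring carbon bonded to C2.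

What might one make of this from the structures alone? The forecaster judged that the two alkyne carbons would be almost alike electronically. The forecaster pictured C3 as the least hindered end of the dipole and C2 as the more encumbered one. The forecaster reasoned that path 2 would force the ethyl-bearing C2 and the isopropyl-bearing C7 together. That meeting should cost repulsion at the transition state. The methylene end in path 1 should tolerate an isopropyl neighbour easily. A small electronic bias should point the same way. The forecaster argued that the isopropyl group would push electron density toward C9, and that C2 would seek C9 and leave C7 for C3. The forecaster expected that path 1 would have the lower barrier.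

Unless something else is named, barriers are counted from the separated molecules and given in electronic energy, in the gas phase, at ωB97M-V/def2-TZVP//B3LYP-D3(BJ)/def2-SVP. On the two barriers, the blind forecast that path 1 would have the lower barrier does not hold: the barrier in electronic energy above the separated molecules at ωB97M-V/def2-TZVP//B3LYP-D3(BJ)/def2-SVP in the gas phase on path 2, 10.8 kcal/mol, and that on path 1, 11.3 kcal/mol, are about the same. Side by side, the barrier in electronic energy above the separated molecules at ωB97M-V/def2-TZVP//B3LYP-D3(BJ)/def2-SVP in the gas phase of path 1 and that of path 2 lie 0.5 kcal/mol apart, which counts as about the same. Path 2 and path 1 lie too close to name a winner.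

Next, what do the transition states look like? By bond order is meant the Wiberg bond order in the IAO basis, by charge the IAO charge, at B3LYP-D3(BJ)/def2-SVP. The transition state is early in both paths. Within path 1, C3-C7 and C2-C9 are about equally far along at the transition state of path 1. Within path 2, C3-C9 and C2-C7 are about equally far along at the transition state of path 2. Setting the two paths beside each other, the two paths are about the same in the mean share of their change in bond order that the two forming bonds have made, the charge on C2, the charge on C3 and the synchronicity, all at the transition state.

That leaves the alkyne carbons to look at. Path 1 has C7 with a charge of -0.11 e at the transition state of path 1 and C9 with a charge of -0.07 e. Path 2 has C7 with a charge of -0.08 e at the transition state of path 2 and C9 with a charge of -0.09 e.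

Now the two ring products. The reaction energy in electronic energy between the separate, relaxed molecules of the two sides at ωB97M-V/def2-TZVP//B3LYP-D3(BJ)/def2-SVP in the gas phase on path 1, -94.6 kcal/mol, is lower than that on path 2, -93.0 kcal/mol.

There is a second pair of barriers to set beside the first: the barrier in electronic energy above the separated molecules at B3LYP-D3(BJ)/def2-SVP in the gas phase on path 2, 8.3 kcal/mol, and that on path 1, 8.7 kcal/mol, are about the same.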